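`CC(C)/[CH:8]=[S+:2]/[O-:3].C[C:6](C(F)(F)F)=[CH2:9]>>CC(C)[C@@H:8]1[S:2][O:3][C@@:6](C)(C(F)(F)F)[CH2:9]1`

`CC(C)/[CH:8]=[S+:2]/[O-:3].C[C:6](C1CC1)=[CH2:9]>>CC(C)[C@H:8]1[S:2][O:3][C@:6](C)(C2CC2)[CH2:9]1`

The two reactions drawn here belong to one class: read from left to right, each is a 1,3-dipolar cycloaddition of a sulfine (a thiocarbonyl oxide) to an alkene.

The single change between the two structures is the group on C6: the trifluoromethyl member has a trifluoromethyl group there, the cyclopropyl member a cyclopropyl group. That group sits directly on an atom that gains a bond. All else is shared. The sulfine is the same molecule in both members: an isopropyl group and a hydrogen on carbon C8, C8 double-bonded to S2, and S2 bonded to O3, drawn with a positive charge on sulfur and a negative one on oxygen. The alkene in each member has a methylene end, C9, double-bonded to C6, and C6 also carries a methyl group. In both members two bonds form: C8-C9 joins the sulfine carbon to the methylene end, and O3-C6 joins the sulfine oxygen to the substituted alkene carbon. C8-S2 drops to a single bond, and C9-C6 drops to a single bond. Each product is a neutral, saturated ring of five atoms, C8, S2, O3, C6 and C9, with sulfur and oxygen side by side. The isopropyl group stays on C8, and C6 keeps its methyl group and the group that differs.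

The level B3LYP-D3(BJ)/def2-SVP and the gas phase apply to every barrier here; one set of geometries, from B3LYP-D3(BJ)/def2-SVP, serves both kinds of energy, and the harmonic frequencies come from there too; for either member a barrier is the height above the separated molecules; a gap is called only where it is larger than 1.0 kcal/mol; the free energies are for 298.15 K, each molecule taken as an ideal gas at 1 atm; the free energy, unlike the electronic energy, counts that two separate molecules give up free motion to reach one saddle point.

In electronic energy the barrier is 6.9 kcal/mol for the trifluoromethyl member and 6.0 kcal/mol for the cyclopropyl member: the two lie 0.9 kcal/mol apart, too close to call.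

In free energy the calculation gives 21.4 kcal/mol for the trifluoromethyl member and 20.3 kcal/mol for the cyclopropyl member, a gap of 1.1 kcal/mol with the cyclopropyl member as the lower.

From electronic energy to free energy the trifluoromethyl member's barrier moves by +14.5 kcal/mol and the cyclopropyl member's by +14.3 kcal/mol: the gap (the cyclopropyl member's barrier less the trifluoromethyl member's) goes from -0.9 kcal/mol to -1.1 kcal/mol and so moves by 0.2 kcal/mol.

For the 436 pairs counted in this class, which 356 reactions make up, the same change of the kind of energy moves a barrier by 14.8 kcal/mol in the median and a pair's gap by 0.4 kcal/mol, sizes without sign; eight of ten gaps move by 0.8 kcal/mol or less; of the 297 pairs whose gap is called in electronic energy, the order in free energy is the same in 245, the reverse in none and too close to call in 52; this pair is among those counted.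

If a further pair of this class is in question, carry the gap over from electronic energy to free energy unchanged and allow 0.8 kcal/mol, which covers eight cases of ten; a single barrier is another matter: its median move, 14.8 kcal/mol, is at least twice the gap's, 0.4 kcal/mol; how true the harmonic treatment is lies outside these numbers.

This pair's own move of the gap, 0.2 kcal/mol, lies within the 0.8 kcal/mol that covers eight cases of ten; too close to call in electronic energy, the pair's order is called in free energy: the cyclopropyl member has the lower barrier.

How often such an estimate holds was counted on some computed cases of the class; for further cases it may hold less often.

A basis as small as def2-SVP describes oxidised sulfur poorly. The electronic barriers are better taken from ωB97M-V/def2-TZVP, which on the same geometries gives 18.1 kcal/mol for the trifluoromethyl member and 16.5 kcal/mol for the cyclopropyl member.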